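`C/[CH:8]=[CH:2]/[CH:9]=[CH:5]/C.Clc1ccccc1[CH:3]=[O:1]`

Look at what sits around the reacting atoms. The aldehyde carbon C3 is double-bonded to O1 and carries a benzene ring, and that ring has a chlorine on the carbon next to the one bearing C3. The diene runs C8, C2, C9, C5, and each of its two ends, C8 and C5, carries a methyl group.

The reaction as drawn is `C/[CH:8]=[CH:2]/[CH:9]=[CH:5]/C.Clc1ccccc1[CH:3]=[O:1]>>C[C@@H:8]1[CH:2]=[CH:9][C@H:5](C)[O:1][C@H:3]1c1ccccc1Cl`. As drawn, from left to right, this step is a hetero-Diels-Alder reaction of a diene with a heterodienophile. Two bonds form, C8-C3 and C5-O1, and they close a six-membered ring that holds O1. C3-O1, C8-C2 and C9-C5 drop to single bonds, and C2-C9 rises to a double bond.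

The forecaster reasoned that this carbonyl group would be a poor partner with no Lewis acid present. It thought that the aryl ring and its chlorine would activate the aldehyde only mildly. It expected the methyl groups on C8 and C5 to slow the approach. The forecaster judged the barrier from these points. For the reaction energy, it reasoned that trading two pi bonds for two new single bonds would favour the product. It expected the heavily substituted ring carbons and the lost conjugation between aryl ring and carbonyl to take some of that gain back.

Now to the calculation: the setting, unless another is named: electronic energy, ωB97M-V/def2-TZVP//B3LYP-D3(BJ)/def2-SVP, the gas phase, with a barrier measured from the separated molecules. This step's numbers are for its exo transition state, which lies above the endo one. The calculation assigns this step a barrier of 23.4 kcal/mol in electronic energy above the separated molecules at ωB97M-V/def2-TZVP//B3LYP-D3(BJ)/def2-SVP in the gas phase. On the climb, the blind forecast of 32.0 kcal/mol for the barrier in electronic energy above the separated molecules at ωB97M-V/def2-TZVP//B3LYP-D3(BJ)/def2-SVP in the gas phase was 8.6 kcal/mol too high.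

Move the zero and the same saddle point carries a barrier of 27.1 kcal/mol in electronic energy above the complex of the two partners at ωB97M-V/def2-TZVP//B3LYP-D3(BJ)/def2-SVP in the gas phase. The two zeros can also be compared on the level used for the geometries: counted from the complex of the two partners the barrier in electronic energy at B3LYP-D3(BJ)/def2-SVP in the gas phase is 5.5 kcal/mol higher than counted from the separated molecules. One caution: in a basis of this size each partner borrows the other's basis functions once the two are close, which lowers the complex and the transition state by a few kcal/mol against the separated molecules (basis-set superposition).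

Next comes the choice of method. Side by side, on the geometries optimised at B3LYP-D3(BJ)/def2-SVP, the saddle point's and those of the minima on both sides, the barrier in electronic energy above the separated molecules in the gas phase comes to 18.1 kcal/mol at B3LYP-D3(BJ)/def2-SVP, 22.0 kcal/mol at B3LYP-D3(BJ)/def2-TZVP, 20.6 kcal/mol at M06-2X/6-31G(d), 19.2 kcal/mol at PBE0-D3(BJ)/def2-TZVP and 23.4 kcal/mol at ωB97M-V/def2-TZVP. Taking the smallest basis as the reference, set against B3LYP-D3(BJ)/def2-SVP, B3LYP-D3(BJ)/def2-TZVP//B3LYP-D3(BJ)/def2-SVP raises the barrier, counted from the separated molecules, by 3.9 kcal/mol; both barriers are in electronic energy in the gas phase. For the other functional with a small basis, set against B3LYP-D3(BJ)/def2-SVP, M06-2X/6-31G(d)//B3LYP-D3(BJ)/def2-SVP raises the barrier, counted from the separated molecules, by 2.5 kcal/mol; both barriers are in electronic energy in the gas phase.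

Solvent comes last. First, the barrier, counted from the separated molecules, rises by 1.2 kcal/mol on the way from the gas phase into a conductor-like polarizable continuum model of acetonitrile, at B3LYP-D3(BJ)/def2-SVP, in electronic energy. Next, the barrier, counted from the separated molecules, rises by 1.6 kcal/mol on the way from the gas phase into the SMD (solvation model based on density) continuum model of acetonitrile, at B3LYP-D3(BJ)/def2-SVP, in electronic energy. Then, the barrier, counted from the separated molecules, moves by 0.7 kcal/mol on the way from the gas phase into a conductor-like polarizable continuum model of toluene, at B3LYP-D3(BJ)/def2-SVP, in electronic energy: the two values count as about the same. Finally, the barrier, counted from the separated molecules, rises by 1.8 kcal/mol on the way from the gas phase into the SMD (solvation model based on density) continuum model of toluene, at B3LYP-D3(BJ)/def2-SVP, in electronic energy.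

That leaves the place where the step leads. The step has a reaction energy that comes to -16.4 kcal/mol in electronic energy between the minima at the two ends of the path at B3LYP-D3(BJ)/def2-SVP in the gas phase. It also shows a reaction energy that comes to -21.5 kcal/mol in electronic energy between the minima at the two ends of the path at ωB97M-V/def2-TZVP//B3LYP-D3(BJ)/def2-SVP in the gas phase. The calculation adds a reaction energy that comes to -25.3 kcal/mol in electronic energy between the separate, relaxed molecules of the two sides at ωB97M-V/def2-TZVP//B3LYP-D3(BJ)/def2-SVP in the gas phase. The blind forecast of -18.0 kcal/mol for the reaction energy in electronic energy between the separate, relaxed molecules of the two sides at ωB97M-V/def2-TZVP//B3LYP-D3(BJ)/def2-SVP in the gas phase was 7.3 kcal/mol too high.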